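I start from the drawing, `C[C:2](=O)[CH:7](C)[CH2:8]C>>C/[CH:8]=[CH:7]/C.C[CH:2]=O`. C2 is the carbonyl carbon and carries a methyl group. C7 sits next to it and bears a methyl group of its own. C8 is joined to C7 and holds another methyl group and the hydrogen H8. The products are an alkene, `C/C=C/C`, and an aldehyde, `CC=O`.

I work out the bonds. C7-C2 breaks. C8-H8 breaks. C2-H8 forms. C7-C8 rises to a double bond. That is the whole step. At the saddle point the reacting atoms C2, C7, C8 and H8 form a ring of four atoms.

The saddle point and the minima on both sides were optimised at B3LYP-D3(BJ)/def2-SVP. Every other level is a single point on those structures. Before any energy I fix the convention: what follows is electronic energy at B3LYP-D3(BJ)/def2-SVP in the gas phase wherever nothing else is named, with each barrier counted from the minimum at the reactant end of the path.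

What is open? How high is the barrier? How does the number differ between these levels, for this one saddle point?

I take the shifts before the barriers. I begin with the dispersion term, and here at B3LYP-D3(BJ)/def2-SVP, in electronic energy, the D3(BJ) dispersion term moves the barrier, counted from the minimum at the reactant end of the path, by 0.1 kcal/mol, which counts as about the same. Next I change to another level. There the calculation finds that, set against B3LYP-D3(BJ)/def2-SVP, M06-2X/def2-TZVP//B3LYP-D3(BJ)/def2-SVP raises the barrier, counted from the minimum at the reactant end of the path, by 2.1 kcal/mol, both in electronic energy in the gas phase. One level remains. For it, set against B3LYP-D3(BJ)/def2-SVP, ωB97M-V/def2-TZVP//B3LYP-D3(BJ)/def2-SVP raises the barrier, counted from the minimum at the reactant end of the path, by 2.7 kcal/mol, both in electronic energy in the gas phase.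

Now the barriers themselves, in the same order of levels: keeping the structures of the saddle point and of the minima on both sides as B3LYP-D3(BJ)/def2-SVP gave them, the barrier in electronic energy above the minimum at the reactant end of the path in the gas phase is 76.3 kcal/mol at B3LYP-D3(BJ)/def2-SVP, 76.4 kcal/mol at B3LYP/def2-SVP, 78.4 kcal/mol at M06-2X/def2-TZVP and 79.0 kcal/mol at ωB97M-V/def2-TZVP.

What does the step cost between its two ends? The geometry's own level yields a reaction energy in electronic energy between the minima at the two ends of the path at B3LYP-D3(BJ)/def2-SVP in the gas phase that comes to 24.6 kcal/mol. With the dispersion term left out I get a reaction energy in electronic energy between the minima at the two ends of the path at B3LYP/def2-SVP//B3LYP-D3(BJ)/def2-SVP in the gas phase that comes to 22.5 kcal/mol. The third level in my order returns a reaction energy in electronic energy between the minima at the two ends of the path at M06-2X/def2-TZVP//B3LYP-D3(BJ)/def2-SVP in the gas phase that comes to 25.1 kcal/mol. The fourth level closes the row with a reaction energy in electronic energy between the minima at the two ends of the path at ωB97M-V/def2-TZVP//B3LYP-D3(BJ)/def2-SVP in the gas phase that comes to 25.6 kcal/mol.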